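Bonds to make and break, by atom label, in `C1CC([C:2]([CH:9]=[CH2:3])=[N+:4]=[N-:8])C1>>C1CC([C:2]2=[CH:9][CH2:3][N:8]=[N:4]2)C1`. The step drawn here, read from left to right, is a 1,5-electrocyclisation of a vinyldiazo compound to a 3H-pyrazole. C3-N8 forms, and it is the one new bond on the product side; no bond is gone outright. C3-C9 drops to a single bond and C9-C2 rises to a double bond. The left side is a diazo compound: C2 is the diazo carbon, double-bonded to N4, which carries the formal plus charge, and N8 stands at the end of the chain with the formal minus charge. C2 also carries a cyclobutyl group and the vinyl group made of C9 and C3. C9 bears one hydrogen, and C3 is a methylene end. The right side has no formal charges and holds a five-membered ring with two adjacent nitrogens. There, C2's bond to its nitrogen is drawn single, and C3 is a ring methylene.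

The comparison is of electronic energies in the gas phase; a reaction energy is the difference between the reactant and the product, each at its lowest located minimum; the geometries come from B3LYP-D3(BJ)/def2-SVP and stay the same at both levels. At M06-2X/def2-TZVP this step's reaction energy is -11.9 kcal/mol; at ωB97M-V/def2-TZVP it is -15.9 kcal/mol; that is a shift of -4.0 kcal/mol. For this class (97 counted steps), the median shift is -3.8 kcal/mol and eight of ten fall between -4.5 kcal/mol and -3.5 kcal/mol; this step, one of those counted, lies inside that span. For a further step in this class, its reaction energy at M06-2X/def2-TZVP less 3.8 kcal/mol stands for the one at ωB97M-V/def2-TZVP, give or take 0.7 kcal/mol, that span's farthest reach from its median; that margin is on the change of level alone. For this step the rule yields -11.9 kcal/mol less 3.8 kcal/mol, that is -15.7 kcal/mol, where ωB97M-V/def2-TZVP gives -15.9 kcal/mol; the difference, 0.2 kcal/mol, is inside the margin.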